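`C[B:9](C)[O:3][C:5](c1ccc(Br)cc1)=[CH2:2].[CH2:8]=[O:7]`

A bromophenyl ring on C5, a dimethylboron group on O3 and two hydrogens on C8 can all be read straight off the drawn reaction, `C[B:9](C)[O:3][C:5](c1ccc(Br)cc1)=[CH2:2].[CH2:8]=[O:7]>>C[B:9](C)[O:7][CH2:8][CH2:2][C:5](c1ccc(Br)cc1)=[O:3]`. As drawn, from left to right, this step is an aldol addition of a boron enolate to an aldehyde over a ring of six in which boron passes from the enolate's oxygen to the aldehyde's. The left side holds two molecules. One is the boron enolate `[CH2:2]=[C:5]([O:3][B:9](C)C)c1ccc(Br)cc1`, whose carbon-carbon double bond joins C5 to the methylene end C2. The other is formaldehyde, `[CH2:8]=[O:7]`, with C8 doubly bonded to O7. The right side holds one molecule, `C[B:9](C)[O:7][CH2:8][CH2:2][C:5](=[O:3])c1ccc(Br)cc1`, an open chain that runs from O7 through C8 and C2 to C5, with the boron on O7 at one end and a bromophenyl ketone at the other. Two bonds are new on the product side. C2-C8 forms between the methylene end of the enolate and the carbon of formaldehyde, and this is the bond that links the two carbon skeletons. B9-O7 forms between the boron and the oxygen of formaldehyde. One bond is gone: O3-B9 breaks, and the enolate's oxygen parts from the boron. The drawing also changes at three bonds that stay in place between their atoms. C5-O3 rises to a double bond, and O3 is now the ketone oxygen. C2-C5 drops to a single bond. O7-C8 drops to a single bond. No atom on either side carries a formal charge. The geometries, the harmonic frequencies and the energies all come from one level, B3LYP-D3(BJ)/def2-SVP in the gas phase; the class is one in which two molecules become one; both reaction energies are differences between the separate, relaxed molecules of the two sides, product side less reactant side. This step's reaction energy is -37.0 kcal/mol in electronic energy and -32.1 kcal/mol with zero-point energy: a correction of +4.9 kcal/mol. Joining two molecules into one turns part of their free motion into vibrations; each vibration holds zero-point energy even at absolute zero, and the product side carries more of that energy. Leaving the class aside and counting all 22,029 computed steps in which two molecules become one, none larger than 28 non-hydrogen atoms, the corrections centre on a median of +4.5 kcal/mol, with four in five between +3.4 kcal/mol and +5.6 kcal/mol; where no class is known, add 4.5 kcal/mol to the electronic reaction energy and keep a margin of 1.1 kcal/mol. That count is mostly of cycloadditions, though, and a whole class of any kind can lie outside its margin. +4.2 kcal/mol is the median correction of 54 counted steps of this one class; four in five of them lie from +3.5 kcal/mol to +4.8 kcal/mol; this step lies over that range. With the class known, add 4.2 kcal/mol to a further step's electronic reaction energy to get the one with zero-point energy, with a margin of 0.7 kcal/mol (how far that range reaches from its median); it is the correction's spread that the margin measures: how accurate the reaction energy is at this level is another matter. The coarser rule, worked on this step, gives -32.5 kcal/mol where the calculation has -32.1 kcal/mol: 0.4 kcal/mol apart, inside the coarser rule's margin of 1.1 kcal/mol. With the class's median instead, -37.0 kcal/mol plus 4.2 kcal/mol makes -32.8 kcal/mol, 0.7 kcal/mol away from the computed -32.1 kcal/mol, inside the class's margin of 0.7 kcal/mol; of the two the rule by the count of molecules lands nearer; since the class's margin is the longer side of the class's range, a step beyond the end nearer the median can still lie inside that margin.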